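What sits on or next to the reacting atoms in `O=c1o[cH:7][cH:3][c:8](C(F)(F)F)[cH:4]1.CS[C:2]#[CH:9]>>CS[C:2]1=[CH:9][C@H:4]2C(=O)O[C@@H:7]1[CH:3]=[C:8]2C(F)(F)F`?

The step drawn here, read from left to right, is a Diels-Alder reaction of a 2-pyrone with an alkyne.

The ring of `O=c1[cH:4][c:8](C(F)(F)F)[cH:3][cH:7]o1` has six members: five carbons and one oxygen. C7 bears a hydrogen and is bonded to that ring oxygen. C4 also bears a hydrogen, and its neighbours in the ring are C8 and the carbonyl carbon, which closes the ring through the ring oxygen. C3 bears a hydrogen and links C7 to C8. C8 carries the trifluoromethyl group, which therefore stands on the atom next to C4. The four carbons C4, C8, C3 and C7 make up the diene, with C4 and C7 as its ends.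

And the other partner? In `[CH:9]#[C:2]SC`, C2 is bonded to a sulfur atom that carries a methyl group, and C9 bears the one hydrogen of the triple bond.

Which bonds are new? Two bonds form: C4-C9 and C7-C2. The hydrogen-bearing end of the alkyne is joined to the carbon beside the carbonyl group, and the sulfur-bearing end to the carbon beside the ring oxygen.

What changes among the bonds already present? In the ring, C4-C8 and C3-C7 drop to single bonds, and C8-C3 rises to a double bond. C9-C2 is triple in the alkyne and double in the product.

What is new in `CS[C:2]1=[CH:9][C@H:4]2C(=O)O[C@@H:7]1[CH:3]=[C:8]2C(F)(F)F`? It is a bicycle with C4 and C7 as bridgeheads, each now a stereocentre bearing a hydrogen. Three bridges of two atoms each join them: C9 and C2, C8 and C3, and the carbonyl carbon with the ring oxygen.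

B3LYP-D3(BJ)/def2-SVP for energies, geometries and harmonic frequencies alike, ideal gases at 298.15 K and 1 atm each; in this class two molecules meet at the saddle point, and barriers count from the separated molecules. Added here are the changes in zero-point energy and thermal enthalpy and the entropy term, which is minus the temperature times the change in entropy. In electronic energy 14.9 kcal/mol, in free energy 27.9 kcal/mol: this reaction's correction comes to +13.0 kcal/mol. By itself the entropy term is +12.7 kcal/mol: two molecules that moved freely are one unit at the saddle point, and that motion is now vibration. Four in five of 157 counted reactions of the class show a correction from +12.4 kcal/mol to +14.8 kcal/mol, median +13.5 kcal/mol; here it lies inside that range. What to try on a further reaction of the class: add 13.5 kcal/mol, allow a margin of 1.3 kcal/mol; at least four cases in five stayed inside that. Here: 14.9 kcal/mol plus 13.5 kcal/mol makes 28.4 kcal/mol, against 27.9 kcal/mol computed: 0.5 kcal/mol apart, inside the margin.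

How often such an estimate holds was counted on some computed cases of the class; for further cases it may hold less often.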